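The groups next to the metal come first, and I read them off the step: `[CoH:4]<-1(<-[C-]#[O+])(<-[P:1](C)(C)C)(<-[CH2:3]=[CH:2]1CN1CC[C@@H]2c3c([C@@H](C2)C1)cccc3)<-[C-]#[O+]>>[Co:4]([C@@H:2](CN1CC[C@H]2C[C@H](c3c2cccc3)C1)[CH3:3])(<-[C-]#[O+])(<-[P:1](C)(C)C)<-[C-]#[O+]`. The ligands on Co4 at the start include trimethylphosphine and two carbon monoxide ligands. I also find H4 on Co4, and the alkene C2-C3 held side-on. C2 carries a methylene group that leads to the nitrogen of a bridged amine ring system with a fused benzene ring. In the end drawing, C2 stays on Co4 as an alkyl carbon, and the amine ring system keeps its bonds. The step is a hydride shift from cobalt to the end carbon of a bound alkene. C3-H4 forms while Co4-H4 and Co4-C3 turn into an agostic contact.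

The drawing leaves me with questions. How does the alkene sit against the Co4-H4 bond? Where does the phosphine stand relative to H4? How far has H4 travelled at the saddle point? Does the metal let go of H4 entirely? What does the climb cost, and where does the step finish?

The source of both energies and geometries is OrbMol v2, which is a neural network potential; OrbMol v2 imitates ωB97M-V/def2-TZVPD, and a small network taught at this level on like steps corrected energies and geometries alike. The complex was treated as a singlet throughout. One arrangement of the ligands was computed.

I take the alkene first. The alkene starts turned across the bond from Co4 to H4 and has not fully lined up at the transition state. At the start C2-C3 is 1.40 Å, at the saddle point 1.41 Å, at the end 1.50 Å. Now I check the phosphine. On Co4, P1 starts opposite H4, and at the end it stands beside H4. Co4-P1 passes from 2.22 Å at the start to 2.17 Å at the saddle and to 2.19 Å at the end.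

Next I follow the moving hydrogen. Co4-H4 measures 1.49 Å at the transition state, against 1.46 Å at the start and 1.73 Å at the end. C3-H4 is 1.63 Å at the transition state and 1.17 Å at the end. I look at the metal and its alkene carbons too. At the start Co4-C3 is 2.06 Å, at the saddle point 2.10 Å, at the end 2.19 Å. Co4-C2 is 2.06 Å in the transition state and 1.96 Å at the end. I then read the angles around H4. The angle C2-Co4-H4 measures 87° in the transition structure, and the angle Co4-H4-C3 is 84° at the saddle point. At the end H4 and C3 are held by Co4 in an agostic contact that is not drawn.

Now I turn to the energies. The measure is gas-phase electronic energy, from the first minimum. The step has a 10.4 kcal/mol barrier. The path began from one starting conformer. The step ends 3.1 kcal/mol above its start. The end point faces a return barrier of 7.3 kcal/mol. I note one last point about the hydrogen. Zero-point energy is missing from the electronic energies, and a hydrogen moves in this step. The earlier and later steps of the cycle were not computed. No other reactive group of the molecule was examined.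

Which carbon ends on cobalt was set by the drawing and not found by the calculation.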